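In `O=c1o[cH:8][cH:9][cH:5][cH:6]1.COB(OC)/[CH:3]=[CH:1]/C>>COB(OC)[C@@H:3]1[C@@H:8]2OC(=O)[C@@H:6]([CH:5]=[CH:9]2)[C@H:1]1C`, the bonds that have to be made are C6-C1 and C8-C3, and no single bond of either reactant has to be broken. The step drawn here, read from left to right, is a Diels-Alder reaction of a 2-pyrone with an alkene.

The left side holds two molecules. The pyrone `O=c1[cH:6][cH:5][cH:9][cH:8]o1` is a six-membered ring of five carbons and one oxygen, and one of those carbons carries the carbonyl oxygen. Its reacting atoms are C8, the ring carbon attached to the ring oxygen, and C6, the ring carbon attached to the carbonyl carbon; each of them carries one hydrogen. Its partner `C/[CH:1]=[CH:3]/B(OC)OC` is an alkene drawn E, with C1-C3 as the double bond. C3 carries one hydrogen and a boron atom that bears two methoxy groups, and C1 carries one hydrogen and a methyl group.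

The right side holds one molecule, `COB(OC)[C@H:3]1[C@H:1](C)[C@@H:6]2[CH:5]=[CH:9][C@H:8]1OC2=O`, a bicyclic lactone. The new bond C6-C1 joins the pyrone carbon attached to the carbonyl carbon to the methyl-bearing alkene carbon, and the new bond C8-C3 joins the pyrone carbon attached to the ring oxygen to the boron-bearing alkene carbon. C1-C3 drops to a single bond. Written with localised double bonds, the pyrone has C9-C8 and C6-C5 as double bonds; each of these drops to a single bond, and C5-C9 rises to a double bond. In the product as drawn, C1, C3, C6 and C8 are all stereocentres.

The geometries, the harmonic frequencies and the energies all come from one level, B3LYP-D3(BJ)/def2-SVP in the gas phase; throughout this class two molecules become one; a reaction energy here is the product side's energy less the reactant side's, taken between the separate, relaxed molecules of the two sides; each species counts as an ideal gas at 1 atm, 298.15 K. The electronic reaction energy of this step, -22.3 kcal/mol, becomes -3.2 kcal/mol in free energy: the correction amounts to +19.1 kcal/mol. +15.8 kcal/mol is the entropy term by itself: two freely moving molecules have become one, which trades translation and rotation for vibration; the remaining +3.3 kcal/mol of the correction comes from zero-point energy and thermal enthalpy. Across all classes, over 22,021 computed steps in which two molecules become one (none larger than 28 non-hydrogen atoms), around a median of +18.1 kcal/mol, four in five of the corrections lie from +16.1 kcal/mol to +19.7 kcal/mol; for a step whose class is not counted, that gives: electronic reaction energy plus 18.1 kcal/mol, margin 2.0 kcal/mol. That margin comes from the classes counted, most of them cycloadditions, and does not hold for every class: many steps that join two molecules add only about 15 kcal/mol. In this class by itself 317 steps are counted: a median correction of +18.8 kcal/mol, with four in five from +18.1 kcal/mol to +19.5 kcal/mol; this step lies inside that range. With the class known, add 18.8 kcal/mol to a further step's electronic reaction energy to get the one in free energy, with a margin of 0.7 kcal/mol (how far that range reaches from its median); such a margin covers the correction alone and says nothing of how accurate either reaction energy is. On this step the coarser rule gives -4.2 kcal/mol against -3.2 kcal/mol computed: 1.0 kcal/mol apart, inside the coarser rule's margin of 2.0 kcal/mol. With the class's median instead, -22.3 kcal/mol plus 18.8 kcal/mol makes -3.5 kcal/mol, 0.3 kcal/mol away from the computed -3.2 kcal/mol, inside the class's margin of 0.7 kcal/mol; the nearer estimate is the class's.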